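A saturated carbon hopping over three atoms: that is what the forecaster thought on seeing the structures. I write the step down so I can keep the labels straight: `C=[C:4](/[N:3]=[N:9]/N)[CH2:7]O>>C=[C:4]=[N:3][N:9](N)[CH2:7]O`.

I read the drawing myself. In the reactant C7 is the hydroxymethyl carbon, bonded to C4. In the product it is bonded to N9, the nitrogen that bears the amino group. C7-C4 breaks. C7-N9 forms. C4-N3 rises to a double bond. N3-N9 drops to a single bond. The reacting atoms C7, C4, N3 and N9 make a ring of four at the saddle point. Good. That is the frame.

Now the forecaster's reasoning. The forecaster judged that a shift of this kind would be orbitally awkward if the migrating carbon kept one face toward both partners. It reasoned that C7 would be a poor candidate for inversion. The climb was therefore expected to cost more than a polar addition or elimination would. The forecaster thought the hydroxyl group on C7 might help somewhat by steadying positive charge on that carbon. It reasoned that the amino group on N9 should weaken the nitrogen-nitrogen double bond and ease the cost slightly. The forecaster assumed that the cumulated product would lie above the reactant, so that the transition state would not be pulled early. The forecaster pictured C7 about equally distant from C4 and N9, with both contacts expected to be stretched beyond normal single bonds. It judged the shift symmetric in character and expected a central position.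

I turn to the geometry. The calculation gives lengths of 2.26 Å for C7-N9 and 2.43 Å for C7-C4 at the transition state. I need a convention for what comes next: bond orders are Wiberg bond orders in the IAO basis and charges are IAO charges, at B3LYP-D3(BJ)/def2-SVP on the data set's geometries. At the saddle point the calculation gives a C7-N9 bond order of 0.33 at the transition state and a C7-C4 bond order of 0.32. The two backbone bonds show a C4-N3 bond order of 1.55 and an N3-N9 bond order of 1.35. On how far each has changed: C7-N9 stands at 33% of its change in bond order, and C7-C4 stands at 68% of its change in bond order. I set the two side by side: at the transition state, C7-N9 is less advanced than C7-C4. On the pair as a whole: the two forming and breaking bonds have made 51% of their change in bond order on average at the transition state. The charges come out as -0.07 e on C7 and -0.07 e on N9.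

Now the energies. I fix the convention: what follows is electronic energy at B3LYP-D3/TZVP in the gas phase wherever nothing else is named, with each barrier counted from the reactant as the data set optimised it on its own. The energies are the RGD1 data set's own, at B3LYP-D3/TZVP; the set assigned the saddle point to this reaction with a trained classifier and reports no path followed from it at a DFT level; bond orders and charges are ours, at B3LYP-D3(BJ)/def2-SVP on the data set's geometries. For the forward climb the calculation gives a barrier in electronic energy at B3LYP-D3/TZVP in the gas phase (above the reactant as the data set optimised it on its own) that comes to 89.0 kcal/mol. Between the two sides it gives a reaction energy of 21.0 kcal/mol in electronic energy at B3LYP-D3/TZVP in the gas phase (between the molecules of the two sides, each as the data set optimised it on its own). For the way back it gives a 68.0 kcal/mol reverse barrier in electronic energy at B3LYP-D3/TZVP in the gas phase (above the product as the data set optimised it on its own).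

I go item by item. On the position of the transition state: the blind forecast that the transition state would be central holds: this is a central transition state. On the forming bond: the blind forecast of 2.05 Å for C7-N9 at the transition state is 0.21 Å shorter than the calculated value. On the breaking bond: the forecast of 2.05 Å for C7-C4 is 0.38 Å shorter than the calculated value. On the barrier: the blind forecast of 44.0 kcal/mol for the barrier in electronic energy at B3LYP-D3/TZVP in the gas phase (above the reactant as the data set optimised it on its own) lies 45.0 kcal/mol under the calculated value.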